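What happens when this diazo compound meets this alkyne, and where on the way does the top of the climb lie?

Let us start from the drawing, since the structures already tell us a good deal: `c1ccc([CH:8]=[N+:6]=[N-:3])cc1.c1coc(C[C:4]#[CH:7])n1>>c1ccc([C@H:8]2[N:6]=[N:3][CH:7]=[C:4]2Cc2ncco2)cc1`. On the left, C8 carries a phenyl ring and one hydrogen. It is bonded to N6, which is bonded in turn to the terminal N3. N6 carries a formal positive charge and N3 a formal negative one. In the other partner, C7 is the terminal alkyne carbon with its hydrogen, and C4 carries a methylene group. That methylene group bears a five-membered ring with one oxygen and one nitrogen in it.

Now look at the right-hand side. C8, N6, N3, C7 and C4 are joined in one new ring, with the phenyl ring still on C8 and the methylene group still on C4. N6 and N3 are neutral there. The hydrogen on C7 stays on C7 and the one on C8 stays on C8, so no atom passes from one partner to the other. The three atoms C8, N6 and N3 come from one partner, and the two atoms C4 and C7 come from the other. Two bonds form: C8-C4 and N3-C7. C8-N6 drops to a single bond, and C4-C7 goes from a triple to a double bond.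

As drawn, from left to right, this step is a 1,3-dipolar cycloaddition of a diazo compound to an alkyne.

We need two conventions for the numbers. For the energies, unless something else is named, barriers are counted from the complex of the two partners and given in electronic energy, in the gas phase, at B3LYP-D3(BJ)/def2-SVP. For the bonds, the charges are IAO charges and the bond orders are of Wiberg's kind, in the IAO basis.

Keep your eye on the gap between C8 and C4 and on the gap between N3 and C7. 2% of the way along the stretch of the path in which the bonds change, the electronic energy at B3LYP-D3(BJ)/def2-SVP in the gas phase lies 9.8 kcal/mol above the complex of the two partners; C8-C4 measures 2.62 Å (bond order 0.06), N3-C7 measures 2.55 Å (0.06).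

Where does the transition state lie? The transition state comes at 33% of the stretch of the path in which the bonds change.

How high is that point? The calculation arrives at a barrier that comes to 18.0 kcal/mol above the complex of the two partners, in electronic energy at B3LYP-D3(BJ)/def2-SVP in the gas phase. Beside it stands a barrier that comes to 20.2 kcal/mol above the complex of the two partners, in electronic energy at ωB97M-V/def2-TZVP//B3LYP-D3(BJ)/def2-SVP in the gas phase.

How far have the two new bonds come at that point? At the transition state the two forming bonds stand, on average, at 27% of their change in bond order; under 40% counts as early and over 60% as late, so it is early; the per cent of the stretch measures something else, the place on the way. The path runs in one stage.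

Now return to C8-C4 and N3-C7, past the top of the climb. 76% of the way along the stretch of the path in which the bonds change, the electronic energy at B3LYP-D3(BJ)/def2-SVP in the gas phase lies 13.3 kcal/mol below the complex of the two partners; C8-C4 measures 1.73 Å (bond order 0.85), N3-C7 measures 1.83 Å (0.81).

Mind you, the point at 76% of that stretch is not the path's end: its energy stands 30.7 kcal/mol above the minimum at the product end of the path. The calculation assigns the step a -44.0 kcal/mol reaction energy between the minima at the two ends of the path, in electronic energy at B3LYP-D3(BJ)/def2-SVP in the gas phase.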